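Which bonds are new in this step, which are gone, and what sits at the reacting atoms? In `C[c:8]1[cH:6][cH:3]c(=O)o[cH:7]1`, C7 carries one hydrogen and stands between the ring oxygen and C8, which bears the methyl group; C3 carries one hydrogen and stands next to the carbonyl carbon of the ring. In `FC(F)[C:9]#[CH:1]`, C9 carries the difluoromethyl group and C1 carries one hydrogen. The step as drawn is `C[c:8]1[cH:6][cH:3]c(=O)o[cH:7]1.FC(F)[C:9]#[CH:1]>>C[C:8]1=[CH:6][C@H:3]2C(=O)O[C@@H:7]1[CH:1]=[C:9]2C(F)F`. As drawn, from left to right, this step is a Diels-Alder reaction of a 2-pyrone with an alkyne. The pyrone is a six-membered ring with one ring oxygen. On the product side, C3-C9 and C7-C1 are the two new bonds, both single. C3 and C7 each end up with four single bonds. C3-C6 drops to a single bond, and C8-C7 drops to a single bond. C6-C8 rises to a double bond, with the methyl group on C8 and one hydrogen on C6. C9-C1, the triple bond of the alkyne, is a double bond in `C[C:8]1=[CH:6][C@H:3]2C(=O)O[C@@H:7]1[CH:1]=[C:9]2C(F)F`. In that product, C3 and C7 are bridgeheads joined by three two-atom bridges: C6 and C8; C9 and C1; the carbonyl carbon and the ring oxygen. The energies are electronic, in the gas phase; the geometries come from B3LYP-D3(BJ)/def2-SVP and stay the same at both levels; each reaction energy is taken between the separate, relaxed molecules of the two sides. The reaction energy of this step is -41.5 kcal/mol at M06-2X/def2-TZVP, -45.9 kcal/mol at ωB97M-V/def2-TZVP: a shift of -4.4 kcal/mol. Among the 389 steps counted for this class, the median shift is -4.9 kcal/mol, with eight of ten between -5.9 kcal/mol and -4.3 kcal/mol; this step is among those counted and lies inside that span. Given a further step of the class, its reaction energy at M06-2X/def2-TZVP less 4.9 kcal/mol stands for the one at ωB97M-V/def2-TZVP; 1.0 kcal/mol is the margin, as far as that span reaches from the median; such a margin covers the move from one level to the other and says nothing of the error left at the second. On this step: -41.5 kcal/mol less 4.9 kcal/mol gives -46.4 kcal/mol, where ωB97M-V/def2-TZVP gives -45.9 kcal/mol; the two values lie 0.5 kcal/mol apart, inside the margin.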